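The forecaster thought that a ring with four nitrogen atoms should drain density from its two carbons. The reaction to be judged is this one: `c1ccc(-[c:4]2[n:9][n:6][cH:5][n:11][n:7]2)nc1.C[C:8]#[CH:3]>>C[C:8]1=[CH:3][C@@:4]2(c3ccccn3)[N:9]=[N:6][C@@H:5]1[N:11]=[N:7]2`. As drawn, from left to right, this step is a Diels-Alder reaction of an azine with an alkyne. Partner A is `c1ccc(-[c:4]2[n:9][n:6][cH:5][n:11][n:7]2)nc1`, which bears C4, C5, N6, N7, N9 and N11, and partner B is `[CH:3]#[C:8]C`, which bears C3 and C8.

What can be read off the drawing? Four nitrogens and the carbons C4 and C5 make up a six-membered ring in partner A. C4 bears a pyridyl group and C5 bears a hydrogen. In partner B, C3 is the terminal carbon of the triple bond and C8 carries the methyl group. Two bonds form, C4-C3 and C5-C8, and the product is a bridged bicycle.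

What should the structures alone say about those two bonds? The forecaster reasoned that partner A should act as the diene and that the filled orbital of partner B should meet the empty orbital of the ring. It expected C3 to carry the largest coefficient of that filled orbital. It expected C5 to be the more electrophilic ring carbon, and it thought the pyridyl group would draw the empty orbital away from C4. The forecaster judged that the alkyne side should count for more, so C4-C3 should be the more advanced bond and C5-C8 should trail. The forecaster thought the methyl group would also hold C5-C8 back.

How high should the climb be, and where should the saddle point sit? The forecaster judged partner B a modest donor and the ring singly substituted, and it concluded that the barrier should be moderate. The forecaster reasoned that the overall reaction should release a great deal of energy, and it inferred that the transition state should be early with both forming bonds still long.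

Before any energy can be weighed, its convention has to be fixed: here the level is ωB97M-V/def2-TZVP//B3LYP-D3(BJ)/def2-SVP in the gas phase, energies are told in electronic energy and a barrier is measured from the separated molecules, save where something else is named. Between the two ends of the step, the calculation puts a -41.3 kcal/mol reaction energy between the separate, relaxed molecules of the two sides, in electronic energy at ωB97M-V/def2-TZVP//B3LYP-D3(BJ)/def2-SVP in the gas phase. How high is the saddle point between them? The computed path has a barrier that comes to 15.2 kcal/mol above the separated molecules, in electronic energy at ωB97M-V/def2-TZVP//B3LYP-D3(BJ)/def2-SVP in the gas phase. The blind forecast of 22.0 kcal/mol for the barrier in electronic energy above the separated molecules at ωB97M-V/def2-TZVP//B3LYP-D3(BJ)/def2-SVP in the gas phase came out 6.8 kcal/mol too high.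

Which pair of orbitals lies nearest across the two molecules? The relevant levels are the HOMO of partner B at -7.3 eV at B3LYP-D3(BJ)/def2-SVP and the LUMO of partner A at -3.0 eV at B3LYP-D3(BJ)/def2-SVP. The gap from the HOMO of partner B to the LUMO of partner A at B3LYP-D3(BJ)/def2-SVP, 4.4 eV, is smaller than the gap from the HOMO of partner A to the LUMO of partner B at B3LYP-D3(BJ)/def2-SVP, 7.7 eV.

Next come the distances, and each new bond has to be asked about on its own. The optimised saddle point has C4-C3 measuring 2.14 Å at the transition state. The forecast of 2.22 Å for C4-C3 came out 0.08 Å too long, which counts as a hit. The other new bond comes in with C5-C8 measuring 2.19 Å. The forecast of 2.38 Å for C5-C8 came out 0.19 Å too long. For scale, the finished molecule has C4-C3 measuring 1.49 Å at the product end of the path and C5-C8 measuring 1.50 Å.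

Distance alone leaves one question open, and a second measure is needed to answer it. The charges are IAO charges and the bond orders are of Wiberg's kind, in the IAO basis, at B3LYP-D3(BJ)/def2-SVP. How much charge has crossed between the molecules by the saddle point? Partner B has given up 0.12 e of charge at the transition state, and partner A has taken up 0.12 e of charge at the transition state. What do the two new bonds look like on this measure? They show a bond order of 0.34 for C4-C3 at the transition state and a bond order of 0.31 for C5-C8. How far is that along the whole change? C4-C3 stands at 32% of its change in bond order, and C5-C8 stands at 31% of its change in bond order. At the transition state, C4-C3 and C5-C8 are about equally far along. On average the two forming bonds stand at 31% of their change in bond order at the transition state. The blind forecast that the transition state would be early holds: the transition state is early.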